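Student: Which bonds change in `COC[C@@H](C)[CH:4]=[O+:7][BH-:5](C)C>>COC[C@@H](C)[CH2:4][O:7][B:5](C)C`, and what does each side look like?

Tutor: Start with the two bonds the drawing marks: H5-C4 forms and B5-H5 breaks. The step drawn here, read from left to right, is a hydride shift from boron to carbon in the Lewis adduct of a borane and a carbonyl compound.

Take the left side. It is one overall neutral molecule, with a formal plus charge on O7 and a formal minus charge on B5. C4 is the carbonyl carbon of an aldehyde: it carries one hydrogen of its own and a double bond to O7, and it is joined to a stereocentre. That stereocentre bears a methyl group, a methoxymethyl group and a hydrogen. O7 is the carbonyl oxygen, and it is also bonded to B5. B5 has four bonds: one to O7, one to H5 and two to methyl groups.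

Now the right side. It is again one molecule, this time with no formal charges. C4 carries two hydrogens, one of them the former H5, and C4-O7 drops to a single bond. O7 has two bonds, one to C4 and one to B5. B5 has three bonds: one to O7 and two to its methyl groups.

All energies are electronic energies in the gas phase; reaction energies are differences between the reactant and the product, each at its lowest located minimum; only the level of the energy changes: the geometries are those of B3LYP-D3(BJ)/def2-SVP. At M06-2X/def2-TZVP this step's reaction energy is -48.0 kcal/mol; at ωB97M-V/def2-TZVP it is -45.8 kcal/mol; that is a shift of +2.2 kcal/mol. In this class, with 253 steps counted, the median shift is +2.2 kcal/mol, with eight of ten between +1.8 kcal/mol and +2.6 kcal/mol; this step, one of those counted, lies inside that span. For a further step in this class, the class's rule gives its reaction energy at ωB97M-V/def2-TZVP as the one at M06-2X/def2-TZVP plus 2.2 kcal/mol, usually to within 0.4 kcal/mol, that span's farthest reach from its median; what the margin covers is the shift's spread among the counted steps, not the error of either level. On this step -48.0 kcal/mol plus 2.2 kcal/mol gives -45.8 kcal/mol, which is the value computed at ωB97M-V/def2-TZVP to the tenth.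

How often such an estimate holds was counted on some computed cases of the class; for further cases it may hold less often.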